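`C[C:2]#[N+:1][O-:3].CC[C:4]#[C:8]C(=O)OC`

How are the bonds C2-C4 and O3-C8 made in `C[C:2]#[N+:1][O-:3].CC[C:4]#[C:8]C(=O)OC>>CC[c:4]1[c:2](C)[n:1][o:3][c:8]1C(=O)OC`, and what barrier does the calculation give for this step?

The step drawn here, read from left to right, is a 1,3-dipolar cycloaddition of a nitrile oxide to an alkyne.

The bonds to be made are C2-C4 and O3-C8, and each joins one reactant to the other. No bond on the drawing is lost outright. C2-N1 drops from a triple bond to a double bond, and C4-C8 drops from a triple bond to a double bond. N1-O3 stands as a single bond on both sides of the drawing.

One reactant, `C[C:2]#[N+:1][O-:3]`, is acetonitrile oxide. Its three reacting atoms form the chain C2, N1, O3: C2 carries a methyl group and is triple-bonded to N1, N1 bears a formal positive charge, and O3, the terminal atom, bears a formal negative charge. The other reactant, `CC[C:4]#[C:8]C(=O)OC`, is an alkyne with a substituent on each end and no hydrogen on either alkyne carbon. C4 carries an ethyl group, and C8 carries a methyl ester group through its carbonyl carbon. The pairing as drawn joins C2 to the ethyl-bearing carbon C4 and O3 to the ester-bearing carbon C8.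

The product, `CC[c:4]1[c:2](C)[n:1][o:3][c:8]1C(=O)OC`, is an isoxazole with a new five-membered ring of O3, N1, C2, C4 and C8. Its ring carbons bear the methyl group on C2, the ethyl group on C4 and the methyl ester group on C8, and the formal charges on N1 and O3 are gone.

Both barriers are electronic energies in the gas phase, counted from the separated molecules, on geometries from B3LYP-D3(BJ)/def2-SVP.

The barrier of this step: 18.8 kcal/mol at M06-2X/def2-TZVP; 15.8 kcal/mol at ωB97M-V/def2-TZVP; the move, -3.0 kcal/mol.

In its class, 107 steps computed alike, the same change comes to -2.9 kcal/mol in the median and to between -3.8 kcal/mol and -1.5 kcal/mol in eight of ten: this step lies inside that span.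

The barrier at M06-2X/def2-TZVP with the class's median added came within 1.4 kcal/mol of the barrier at ωB97M-V/def2-TZVP in eight of ten or more of these steps: allow for as much on a next step of the class.

On this step itself 18.8 kcal/mol with the median added gives 15.9 kcal/mol, 0.1 kcal/mol from the 15.8 kcal/mol at ωB97M-V/def2-TZVP: within that allowance.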